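Bonds to make and break in `CC(C)/[CH:7]=[S+:5]/[O-:4].C/[CH:1]=[CH:8]\C=O>>CC(C)[C@@H:7]1[S:5][O:4][C@@H:8](C=O)[C@H:1]1C`: C7-C1 forms, O4-C8 forms, and no bond breaks outright. The step drawn here, read from left to right, is a 1,3-dipolar cycloaddition of a sulfine (a thiocarbonyl oxide) to an alkene.

Note to self, start with the partners. The sulfine is `CC(C)/[CH:7]=[S+:5]/[O-:4]`. C7 carries one hydrogen and an isopropyl group and is double-bonded to S5. S5 has a formal positive charge and a single bond to O4, and O4 has a formal negative charge. The alkene is `C/[CH:1]=[CH:8]\C=O`. C1 carries a methyl group and one hydrogen, C8 carries a formyl group and one hydrogen, and the double bond between them is drawn cis, with methyl and formyl on the same side. The product is `CC(C)[C@@H:7]1[S:5][O:4][C@@H:8](C=O)[C@H:1]1C`. Its ring runs C7, S5, O4, C8, C1 and back to C7, every ring bond is drawn single, and S5 and O4 are drawn uncharged.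

Now the account, atom by atom. C7-S5 drops to a single bond. C1-C8 drops to a single bond. S5-O4 is drawn single on both sides of the arrow, with nothing to see in the drawing. Each pair of atoms bonded on the left is still bonded on the right, and the two new bonds close the ring.

The pairing, as drawn: the carbon end of the sulfine, which bears the isopropyl group, joins the alkene carbon that bears the methyl group. The oxygen end of the sulfine joins the alkene carbon that bears the formyl group. The three groups come through as drawn: isopropyl stays on C7, methyl on C1, formyl on C8. The carbonyl of the formyl group is attached directly to C8 and takes no new bond. Each of the three carbons C7, C1 and C8 is drawn with a defined stereo configuration in the product.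

At the saddle point the reacting atoms C7, S5, O4, C8 and C1 form a ring of five atoms, and the shape is exo, with the carbonyl of the formyl group s-cis to the reacting C1-C8 double bond.

How far a bond has come means the share that it has made of its change in Wiberg bond order between the path's two ends; energies are electronic, at B3LYP-D3(BJ)/def2-SVP, in the gas phase, counted from the complex of the two partners. 18.0 kcal/mol is the barrier, -30.9 kcal/mol the reaction energy. At the saddle point C7-C1 measures 2.06 Å (bond order 0.49) and O4-C8 measures 2.26 Å (bond order 0.29). There the two forming bonds have come 40% of their way on the mean; in its class, 299 steps computed alike, the median is 37% and eight of ten lie between 33% and 39%: this step lies at the upper edge of that span, within a point of its end. Of these steps the half with a reaction energy of -30.6 kcal/mol or under has its saddle points at a median of 36%, the other half at 38%: in this class the bonds have come less far at the saddle points of the more downhill steps; this step is of the more downhill half. From class to class: of the 87 classes computed alike, the third whose median reaction energies are the most downhill (-107.9 kcal/mol to -31.5 kcal/mol) has its classes' saddle points at a median of 27%, the middle third 39%, the third at the uphill end (-9.5 kcal/mol to +39.7 kcal/mol) 51%; this step's class, at -30.6 kcal/mol, is of the middle third; for related steps textbooks know this direction, the more downhill the earlier the saddle point, as the Hammond postulate. Eight of ten or more of the steps of this step's class keep within 4 points of its median; allow for as much on a next step of the class; less far the more downhill that next step is. A basis as small as def2-SVP describes oxidised sulfur poorly. On the same geometries the more reliable ωB97M-V/def2-TZVP gives this step a barrier of 26.6 kcal/mol and a reaction energy of -26.9 kcal/mol. At ωB97M-V/def2-TZVP the median reaction energy for this step's class would be about -27 kcal/mol in place of -30.6 kcal/mol.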